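How far along its path does the saddle point of this step lie, and does the step go with others of its class?

Let us stand at the reactant end of the path, before any bond has started to change, and read the reaction as drawn: `Brc1ccc([C:8]2=[CH:4][CH2:5][N:9]=[N:2][CH2:6]2)cc1>>Brc1ccc([C:8]([CH:4]=[CH2:5])=[CH2:6])cc1.[N:9]#[N:2]`.

The step drawn here, read from left to right, is a retro-Diels-Alder loss of dinitrogen from a 3,6-dihydropyridazine to a diene.

Take the reactant, `Brc1ccc([C:8]2=[CH:4][CH2:5][N:9]=[N:2][CH2:6]2)cc1`. Its central ring has six atoms. Walk round it from the carbon that carries the substituent and you meet C8, C4, C5, N9, N2 and C6, and C6 is bonded back to C8. The ring holds two double bonds: C4-C8 between two carbons and N2-N9 between two nitrogens. C5 and C6 are methylene groups, and each stands between one of these double bonds and the other. C5 is bonded to C4 and N9; C6 is bonded to C8 and N2.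

Now look at what the reacting atoms bear. C8 carries a bromophenyl group, with the bromine para to the point of attachment. C4 carries one hydrogen, C5 and C6 carry two hydrogens each, and N9 and N2 carry none. The bromophenyl group is the one substituent on the ring, and C4 and C6 are the atoms next to it. The two bonds that are to break therefore have different surroundings as drawn: the carbon of C6-N2 is attached to the substituted C8, and the carbon of C5-N9 is attached to C4, which bears a hydrogen.

Next, the changes themselves. Two bonds break, C5-N9 and C6-N2, and no bond forms between atoms that were apart in the reactant. Those two breaks cut N9 and N2 out of the ring as dinitrogen, `[N:9]#[N:2]`, and N2-N9 rises to a triple bond. On the carbon side, C5-C4 rises to a double bond, C8-C6 rises to a double bond, and C4-C8 drops to a single bond. What remains is the open chain C6, C8, C4, C5: the diene `[CH2:5]=[CH:4][C:8](=[CH2:6])c1ccc(Br)cc1`. C5 and C6 are now its two methylene ends, C4 keeps its hydrogen, and C8 keeps the bromophenyl group.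

How far a bond has come means the share that it has made of its change in Wiberg bond order between the path's two ends; energies are electronic, at B3LYP-D3(BJ)/def2-SVP, in the gas phase, counted from the minimum at the reactant end of the path. 10.0 kcal/mol is the barrier, -30.2 kcal/mol the reaction energy. The saddle point has C5-N9 at 1.88 Å (bond order 0.55) and C6-N2 at 1.79 Å (bond order 0.61). 39%: so far, on the mean, the two breaking bonds have come at the saddle point; over 274 steps of the class, computed alike, the median is 38%, and the middle eight tenths run from 35% to 41%: this step lies inside that span. Up to a reaction energy of -31.5 kcal/mol, their median, these steps make up the more downhill half, with saddle points at a median of 38%; the other half at 39%: in this class the two halves do not part clearly; this step is of the less downhill half. From class to class: of the 87 classes computed alike, the third whose median reaction energies are the most downhill (-107.9 kcal/mol to -31.5 kcal/mol) has its classes' saddle points at a median of 27%, the middle third 39%, the third at the uphill end (-9.5 kcal/mol to +39.7 kcal/mol) 51%; this step's class, at -31.5 kcal/mol, is of the first third; for related steps textbooks know this direction, the more downhill the earlier the saddle point, as the Hammond postulate. B3LYP-D3(BJ)/def2-SVP puts this step's reaction energy too high: on the same geometries ωB97M-V/def2-TZVP gives -35.4 kcal/mol. At ωB97M-V/def2-TZVP the median reaction energy for this step's class would be about -36 kcal/mol in place of -31.5 kcal/mol.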